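`C[CH:7]=[N+:4]=[N-:5].C[C:3](C=O)=[CH2:9]`

Two groups sit on C3 of the alkene `C[C:3](C=O)=[CH2:9]`, a methyl group and an aldehyde group, while its neighbour C9 is a methylene end. The diazo carbon C7 of `C[CH:7]=[N+:4]=[N-:5]` bears a methyl group and is bonded to N4, with N5 at the end of the chain. Drawn whole, the step is `C[CH:7]=[N+:4]=[N-:5].C[C:3](C=O)=[CH2:9]>>C[C@@H:7]1[N:4]=[N:5][C@@:3](C)(C=O)[CH2:9]1`. The step drawn here, read from left to right, is a 1,3-dipolar cycloaddition of a diazo compound to an alkene. Two bonds form, C7-C9 and N5-C3, and a ring of five atoms closes in `C[C@@H:7]1[N:4]=[N:5][C@@:3](C)(C=O)[CH2:9]1`. In the same step C9-C3 and C7-N4 each drop to a single bond.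

From the structures one would expect the aldehyde group to lower the alkene's empty orbital and so speed the addition. The forecaster reasoned that building a quaternary centre at C3 and carrying methyl groups on two reacting carbons would cost something. The forecaster reasoned that trading two pi bonds for two sigma bonds would be strongly downhill, and that the diazo group would shed its high-energy character. The forecaster expected the lost conjugation of the aldehyde and the new quaternary centre to temper that release.

Here the level is ωB97M-V/def2-TZVP//B3LYP-D3(BJ)/def2-SVP in the gas phase, energies are told in electronic energy and a barrier is measured from the separated molecules, save where something else is named. The calculation finds a 9.9 kcal/mol barrier at ωB97M-V/def2-TZVP//B3LYP-D3(BJ)/def2-SVP in the gas phase, in electronic energy, above the separated molecules. On the height of this saddle point, the blind forecast of 12.0 kcal/mol for the barrier in electronic energy above the separated molecules at ωB97M-V/def2-TZVP//B3LYP-D3(BJ)/def2-SVP in the gas phase turned out 2.1 kcal/mol too high.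

The separated molecules are one zero of the count, and the complex that the partners form is another. From this second zero the calculation has an 11.8 kcal/mol barrier at ωB97M-V/def2-TZVP//B3LYP-D3(BJ)/def2-SVP in the gas phase, in electronic energy, above the complex of the two partners. The distance between the two zeros can also be read at the level of the geometry. Counted from the complex of the two partners the barrier in electronic energy at B3LYP-D3(BJ)/def2-SVP in the gas phase is 3.7 kcal/mol higher than counted from the separated molecules. One caution: in a basis of this size each partner borrows the other's basis functions once the two are close, which lowers the complex and the transition state by a few kcal/mol against the separated molecules (basis-set superposition).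

The next question is what the energy method alone does to the count. With the saddle point and the minima on both sides kept as optimised at B3LYP-D3(BJ)/def2-SVP, the barrier in electronic energy above the separated molecules in the gas phase comes to 5.8 kcal/mol at B3LYP-D3(BJ)/def2-SVP, 8.2 kcal/mol at B3LYP-D3(BJ)/def2-TZVP, 6.8 kcal/mol at PBE0-D3(BJ)/def2-TZVP and 9.9 kcal/mol at ωB97M-V/def2-TZVP. Taken one at a time, the comparisons start from the geometry's own level: from B3LYP-D3(BJ)/def2-SVP to B3LYP-D3(BJ)/def2-TZVP//B3LYP-D3(BJ)/def2-SVP the barrier, counted from the separated molecules, rises by 2.4 kcal/mol; both barriers are in electronic energy in the gas phase. Beside it stands the second comparison: from B3LYP-D3(BJ)/def2-SVP to PBE0-D3(BJ)/def2-TZVP//B3LYP-D3(BJ)/def2-SVP the barrier, counted from the separated molecules, moves by 1.0 kcal/mol: the two values count as about the same; both barriers are in electronic energy in the gas phase.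

Where does the step lead? The path ends with a -27.7 kcal/mol reaction energy at B3LYP-D3(BJ)/def2-SVP in the gas phase, in electronic energy, between the minima at the two ends of the path. The calculation then has a -36.2 kcal/mol reaction energy at ωB97M-V/def2-TZVP//B3LYP-D3(BJ)/def2-SVP in the gas phase, in electronic energy, between the minima at the two ends of the path. The two sides also show a -38.2 kcal/mol reaction energy at ωB97M-V/def2-TZVP//B3LYP-D3(BJ)/def2-SVP in the gas phase, in electronic energy, between the separate, relaxed molecules of the two sides. The blind forecast of -36.0 kcal/mol for the reaction energy in electronic energy between the separate, relaxed molecules of the two sides at ωB97M-V/def2-TZVP//B3LYP-D3(BJ)/def2-SVP in the gas phase turned out 2.2 kcal/mol too high.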